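Bonds first, in `O=[C:6]=[CH:8]Cl.COC(=O)[CH:9]=[O:7]>>COC(=O)[C@H:9]1[C@@H:8](Cl)[C:6](=O)[O:7]1`: C8-C9 forms and C6-O7 forms. C8-C6 drops to a single bond, and C9-O7 drops to a single bond.

As drawn, from left to right, this step is a [2+2] cycloaddition of a ketene with a carbonyl compound to a beta-lactone.

Now I read the atoms. In the ketene `O=[C:6]=[CH:8]Cl`, C6 carries its own oxygen and C8 carries the chlorine. In `COC(=O)[CH:9]=[O:7]`, C9 carries the ester group and O7 is the oxygen doubly bonded to C9. So C8 meets C9, and C6 meets O7. In `COC(=O)[C@@H:9]1[O:7][C:6](=O)[C@@H:8]1Cl` these four atoms stand in a four-membered ring, with the chlorine on C8 and the ester group on C9.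

Next I fix the structures. The saddle point, with the ester carbonyl s-trans to the reacting C9-O7 double bond, and the minima on both sides were optimised at B3LYP-D3(BJ)/def2-SVP. Every other level is a single point on those structures. How high is the barrier at the level of the geometry? What does each other level give? How far does each barrier differ from the first one?

The level is B3LYP-D3(BJ)/def2-SVP in the gas phase and the energies are given in electronic energy, unless something else is named; a barrier is counted from the separated molecules. For the step as drawn, the calculation gives a barrier in electronic energy above the separated molecules at B3LYP-D3(BJ)/def2-SVP in the gas phase that comes to 11.2 kcal/mol.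

I take the single points now, one at a time. The first yields a barrier in electronic energy above the separated molecules at B3LYP/def2-SVP//B3LYP-D3(BJ)/def2-SVP in the gas phase that comes to 17.0 kcal/mol. Then I turn to the second. Here I get a barrier in electronic energy above the separated molecules at ωB97M-V/def2-TZVP//B3LYP-D3(BJ)/def2-SVP in the gas phase that comes to 17.0 kcal/mol. One single point remains. It comes out with a barrier in electronic energy above the separated molecules at ωB97X-D/def2-TZVP//B3LYP-D3(BJ)/def2-SVP in the gas phase that comes to 19.2 kcal/mol.

Now the other end of the step, the product against the two starting molecules. From the optimised structures I find a reaction energy in electronic energy between the separate, relaxed molecules of the two sides at B3LYP-D3(BJ)/def2-SVP in the gas phase that comes to -40.1 kcal/mol. The first single point gives a reaction energy in electronic energy between the separate, relaxed molecules of the two sides at B3LYP/def2-SVP//B3LYP-D3(BJ)/def2-SVP in the gas phase that comes to -34.6 kcal/mol. The second brings a reaction energy in electronic energy between the separate, relaxed molecules of the two sides at ωB97M-V/def2-TZVP//B3LYP-D3(BJ)/def2-SVP in the gas phase that comes to -40.4 kcal/mol. The third leaves me with a reaction energy in electronic energy between the separate, relaxed molecules of the two sides at ωB97X-D/def2-TZVP//B3LYP-D3(BJ)/def2-SVP in the gas phase that comes to -38.6 kcal/mol.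

Back to the barrier, and to the size of each shift. I keep the same order of levels. Going from B3LYP-D3(BJ)/def2-SVP to B3LYP/def2-SVP//B3LYP-D3(BJ)/def2-SVP, in electronic energy in the gas phase, raises the barrier, counted from the separated molecules, by 5.7 kcal/mol. Next, going from B3LYP-D3(BJ)/def2-SVP to ωB97M-V/def2-TZVP//B3LYP-D3(BJ)/def2-SVP, in electronic energy in the gas phase, raises the barrier, counted from the separated molecules, by 5.7 kcal/mol. Finally, going from B3LYP-D3(BJ)/def2-SVP to ωB97X-D/def2-TZVP//B3LYP-D3(BJ)/def2-SVP, in electronic energy in the gas phase, raises the barrier, counted from the separated molecules, by 8.0 kcal/mol.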